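`COC[C@H:9]1[CH:7]=[CH:3][CH2:2][N:8]=[N:1]1>>COC/[CH:9]=[CH:7]/[CH:3]=[CH2:2].[N:8]#[N:1]`

`c1cc([C@H:9]2[CH:7]=[CH:3][CH2:2][N:8]=[N:1]2)co1>>c1cc(/[CH:9]=[CH:7]/[CH:3]=[CH2:2])co1.[N:1]#[N:8]`

Each of the two reactions drawn here, read from left to right, is a retro-Diels-Alder loss of dinitrogen from a 3,6-dihydropyridazine to a diene.

The single change between the two structures is the group on C9: the methoxymethyl member carries a methylene carbon bearing a methoxy oxygen there, and the 3-furyl member carries a furan ring, joined through a ring carbon that is not bonded to the ring oxygen. The rest of the two reactants is drawn alike. Each reactant is a six-membered ring of four carbons and two nitrogens. Going round it, C9 is singly bonded to N1, N1 is doubly bonded to N8, and N8 is singly bonded to C2. C2 is a methylene carbon bonded to C3, C3 is doubly bonded to C7, and C7 closes the ring at C9, which also bears one hydrogen. In both members, C9-N1 and C2-N8 break. No bond forms between atoms that are apart in the reactant. N8-N1 ends as the triple bond of dinitrogen. C9-C7 rises to a double bond, C3-C2 rises to a double bond, and C7-C3 drops to a single bond. The changed group sits directly on C9, a reacting atom at one end of a breaking bond. The products are dinitrogen and an open-chain diene running from C9 to C2, drawn trans at C9-C7, with the group still on C9.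

No lower barrier is named where the two lie within 1.0 kcal/mol; one set of geometries, from the gas phase, serves both media; both members' barriers are counted from the reactant at its lowest located minimum; the kind of energy and the level stay the same throughout: electronic energy, at B3LYP-D3(BJ)/def2-SVP.

In the gas phase the barrier is 8.4 kcal/mol for the methoxymethyl member and 5.8 kcal/mol for the 3-furyl member: the two lie 2.6 kcal/mol apart, and the 3-furyl member has the lower barrier.

In a conductor-like polarizable continuum model of acetonitrile, the methoxymethyl member has a barrier of 10.1 kcal/mol and the 3-furyl member one of 6.6 kcal/mol; the gap is 3.5 kcal/mol, and the lower barrier is the 3-furyl member's.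

The change from the gas phase to the conductor-like model of acetonitrile moves the methoxymethyl member's barrier by +1.7 kcal/mol and the 3-furyl member's by +0.8 kcal/mol; taken as the 3-furyl member's barrier less the methoxymethyl member's, the gap is -2.6 kcal/mol in the gas phase and -3.5 kcal/mol in the conductor-like model of acetonitrile, a move of 0.9 kcal/mol.

For the 315 pairs counted in this class, which 253 reactions make up, a gap moves by 0.4 kcal/mol in the median where a barrier moves by 1.9 kcal/mol (sizes alone), and by 0.8 kcal/mol or less in eight pairs of ten; 144 of the pairs have a gap that is called in the gas phase: in the conductor-like model of acetonitrile the order is kept in 124 of these, turned round in 1 and too close to call in 19; the count takes in this pair too.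

Turning to a further pair of the class, the gap in the gas phase carries over to the conductor-like model of acetonitrile as it is, within 0.8 kcal/mol in eight cases of ten; a barrier by itself moves by 1.9 kcal/mol in the median, at least twice as far as a gap (0.4 kcal/mol); these numbers are on the change of medium alone, not on how true the continuum model is.

For this pair the gap's move is 0.9 kcal/mol: beyond the 0.8 kcal/mol that covers eight cases of ten; the pair's order holds: the 3-furyl member has the lower barrier in the gas phase and in the conductor-like model of acetonitrile.

How often such an estimate holds was counted on some computed cases of the class; for further cases it may hold less often.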